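To the forecaster, the drawn structures would first suggest a fragmentation through a closed loop of atoms. The starting material `O[CH:2]([NH2:6])[CH2:8][CH:5]=[CH2:9]` carries a hydroxyl group and an amino group on C2. C2 is joined through the methylene carbon C8 to the vinyl group made of C5 and C9. The products are `[H]/[N:6]=[CH:2]\O` and propene, `[CH3:9][CH:5]=[CH2:8]`. Reading one side against the other, N6-H6 breaks and C2-C8 breaks. C9-H6 forms. C2-N6 rises to a double bond, C5-C8 rises to a double bond, and C9-C5 drops to a single bond. The atoms involved are N6, H6, C9, C5, C8 and C2.

The forecaster reasoned that two strong bonds would have to be given up in one and the same transition state, while the new bond to hydrogen and the new double bond to nitrogen should be only partly there to pay for it. It thought that the hydroxyl group on C2 would help by supporting the emerging double bond to nitrogen. The forecaster judged the amino nitrogen to be a better giver of hydrogen than a plain carbon would be. The propene part was expected to offer no help. From this the forecaster concluded that the climb should lie somewhat under that of an all-carbon case of the same kind. For the geometry, the forecaster pictured a ring in which all changes would go on evenly. The link between C2 and C8 should be stretched beyond its normal length but not yet cut. The hydrogen was expected to sit roughly midway between N6 and C9. The forecaster argued that each bond around the ring would be about midway through its exchange, so that the transition state should be central.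

Now to the optimised structures. At the saddle point the reacting atoms form a ring of six, and the motion across the top has a single imaginary frequency of 1226i cm-1. The question of the hydrogen comes up at once. The starting geometry has N6-H6 measuring 1.02 Å at the reactant end of the path, and the saddle point has N6-H6 measuring 1.24 Å at the transition state. On that distance, the forecast of 1.30 Å for N6-H6 is 0.06 Å longer than the calculated value and counts as a hit. The hydrogen's new partner is C9, and the calculation finds C9-H6 measuring 1.48 Å.

The carbon skeleton is next. The backbone starts with C2-C8 measuring 1.54 Å at the reactant end of the path and arrives at C2-C8 measuring 2.30 Å at the transition state. The forecast of 2.15 Å for C2-C8 is 0.15 Å shorter than the calculated value and counts as a hit.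

How far has each bond come by then? A word on terms: by bond order is meant the Wiberg bond order in the IAO basis, by charge the IAO charge, at B3LYP-D3(BJ)/def2-SVP. For the two bonds to hydrogen, N6-H6 has covered 43% of the way to its product bond order at the transition state, and C9-H6 has covered 38% of the way to its product bond order. For the carbon link, C2-C8 has covered 67% of the way to its product bond order. The changes are thus less even than the forecaster pictured, with C2-C8 ahead of both bonds to hydrogen. Over the set, the three forming and breaking bonds have made 49% of their change in bond order on average. As to where the saddle point lies along the way, the blind forecast that the transition state would be central holds: this is a central transition state.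

What remains is the height of the climb. A note on conventions: unless something else is named, an energy here is an electronic energy at M06-2X/def2-TZVP on geometries from B3LYP-D3(BJ)/def2-SVP in the gas phase, and a barrier is counted from the minimum at the reactant end of the path. The products' side gives a reaction energy in electronic energy between the minima at the two ends of the path at M06-2X/def2-TZVP//B3LYP-D3(BJ)/def2-SVP in the gas phase that comes to 9.4 kcal/mol. Across the methods, on the geometries optimised at B3LYP-D3(BJ)/def2-SVP, the saddle point's and those of the minima on both sides, the barrier in electronic energy above the minimum at the reactant end of the path in the gas phase comes to 45.6 kcal/mol at B3LYP-D3(BJ)/def2-SVP, 54.9 kcal/mol at ωB97M-V/def2-TZVP and 53.2 kcal/mol at M06-2X/def2-TZVP. For the height, the blind forecast of 46.0 kcal/mol for the barrier in electronic energy above the minimum at the reactant end of the path at M06-2X/def2-TZVP//B3LYP-D3(BJ)/def2-SVP in the gas phase lies 7.2 kcal/mol under the calculated value.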